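Start with what sits on the reacting atoms in `[CH:5]#[N+:3][NH-:4].CCC[CH:8]=[CH2:2]>>CCC[C@@H:8]1[NH:4][N:3]=[CH:5][CH2:2]1`. As drawn, from left to right, this step is a 1,3-dipolar cycloaddition of a nitrile imine to an alkene. In the nitrile imine `[CH:5]#[N+:3][NH-:4]`, C5 carries one hydrogen and a triple bond to N3, which bears the formal positive charge; N4 bears the formal negative charge and one hydrogen. In the alkene `[CH2:2]=[CH:8]CCC`, C8 carries a propyl chain and one hydrogen, while C2 is a plain methylene end. C5-C2 forms and N4-C8 forms. C2-C8 drops to a single bond. The product `CCC[C@H:8]1[CH2:2][CH:5]=[N:3][NH:4]1` is a neutral five-membered ring with C5-N3 as its double bond, C2 as a ring methylene, and C8 as a stereocentre bearing the propyl chain, one hydrogen and N4. On geometries from B3LYP-D3(BJ)/def2-SVP throughout: electronic energies in the gas phase, with barriers from the separated molecules. 10.0 kcal/mol at B3LYP/def2-SVP, 4.7 kcal/mol at B3LYP-D3(BJ)/def2-SVP: this step's barrier moves by -5.3 kcal/mol between the two. For that change the class's median is -6.6 kcal/mol over 175 steps computed alike; eight of ten lie between -8.0 kcal/mol and -5.7 kcal/mol; this step lies over the upper end of that span. The rule to carry over to a next step of this class computed alike: barrier at B3LYP/def2-SVP plus the class's median gives the barrier at B3LYP-D3(BJ)/def2-SVP, within 1.4 kcal/mol for eight of ten or more of the steps counted. On this step itself the barrier at B3LYP/def2-SVP lies 5.3 kcal/mol from the one at B3LYP-D3(BJ)/def2-SVP; the median added brings it to 3.4 kcal/mol, 1.3 kcal/mol away: within the allowance; the allowance is the greater distance from the median to an end of the span, so a step past the end nearer the median may still lie within it. This step is itself among the 175 steps counted.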